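First look at the drawing: `C[N+:6](=[CH2:1])[N-:8]C(=O)C(F)(F)F.N#CC[C:7]#[CH:4]>>C[N:6]1[CH2:1][CH:4]=[C:7](CC#N)[N:8]1C(=O)C(F)(F)F`. The step drawn here, read from left to right, is a 1,3-dipolar cycloaddition of an azomethine imine to an alkyne. Partner A is `[CH2:1]=[N+:6](C)[N-:8]C(=O)C(F)(F)F`, which bears C1, N6 and N8, and partner B is `[CH:4]#[C:7]CC#N`, which bears C4 and C7.

The forecaster thought at once of the trifluoroacetyl group on N8. It reasoned that this group would pull density out of the nitrogen lone pair. It concluded that N8 would be a weaker nucleophile. It reasoned, mistakenly, that the highest occupied orbital of the dipole would shift onto C1; in an azomethine imine that orbital is larger on the end nitrogen, here N8. The forecaster turned next to the cyanomethyl group on C7. It judged that group mildly withdrawing by induction. It expected C4 to be the more electron-poor alkyne carbon and, on its mistaken view of the dipole, the natural partner for C1. From this it expected C1-C4 to be the shorter forming bond at the transition state, with N8-C7 trailing. It guessed one length for each.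

The forecaster then weighed the barrier. It thought an unactivated alkyne would be a weak dipolarophile. It thought the acyl group would temper the dipole. Against that, it reasoned that an azomethine imine would be reactive. It judged that the terminal hydrogen at C4 would get in the way very little. The forecaster expected a strongly exothermic step because two pi bonds would become sigma bonds and a ring would form. It reasoned that this would pull the transition state toward the reactant side, with long forming bonds. It expected an early transition state. It guessed a value for the barrier.

Before any number, I fix the bookkeeping from the drawing. C1 is a methylene end, double-bonded to N6. N6 carries a methyl group and the positive charge. N8 carries the negative charge and the trifluoroacetyl group. C4 is the terminal alkyne carbon, and C7 carries the cyanomethyl group. Two bonds form: C1-C4 and N8-C7. C1-N6 drops to a single bond. C4-C7 drops to a double bond. The product holds a five-membered ring.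

Now the path, one question at a time. The path has a single stage. I go to the saddle point and measure. The optimised structure has a C1-C4 distance of 2.29 Å at the transition state. The forecast of 2.18 Å for C1-C4 turned out 0.11 Å too short, which counts as a hit. The second new bond comes next, with an N8-C7 distance of 2.32 Å. The forecast of 2.45 Å for N8-C7 turned out 0.13 Å too long, which counts as a hit. I note the finish of the two bonds as well: a C1-C4 distance of 1.51 Å at the product end of the path and an N8-C7 distance of 1.43 Å.

Orbitals next. The calculation places the HOMO of partner A at -6.7 eV at B3LYP-D3(BJ)/def2-SVP and the LUMO of partner A at -2.2 eV at B3LYP-D3(BJ)/def2-SVP. For the alkyne partner it places the HOMO of partner B at -8.1 eV at B3LYP-D3(BJ)/def2-SVP and the LUMO of partner B at 0.0 eV at B3LYP-D3(BJ)/def2-SVP. The gap from the HOMO of partner B to the LUMO of partner A at B3LYP-D3(BJ)/def2-SVP, 5.9 eV, is smaller than the gap from the HOMO of partner A to the LUMO of partner B at B3LYP-D3(BJ)/def2-SVP, 6.7 eV.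

Energies now, and I fix the convention. Unless something else is named, an energy here is an electronic energy at ωB97M-V/def2-TZVP on geometries from B3LYP-D3(BJ)/def2-SVP in the gas phase and a barrier is counted from the separated molecules. I take the overall balance of the step: the calculation arrives at a -61.7 kcal/mol reaction energy at ωB97M-V/def2-TZVP//B3LYP-D3(BJ)/def2-SVP in the gas phase, in electronic energy, between the separate, relaxed molecules of the two sides. Then I pay for the shapes. Bending the dipole costs 20.8 kcal/mol of electronic energy to distort partner A into its transition-state shape at B3LYP-D3(BJ)/def2-SVP in the gas phase. Bending the alkyne costs 7.5 kcal/mol of electronic energy to distort partner B into its transition-state shape at B3LYP-D3(BJ)/def2-SVP in the gas phase. Contact between the two brings an electronic interaction energy of -22.0 kcal/mol between the two distorted partners at the transition state at B3LYP-D3(BJ)/def2-SVP in the gas phase. The 20.8 kcal/mol of electronic energy to distort partner A, the 7.5 kcal/mol of electronic energy to distort partner B and the electronic interaction energy of -22.0 kcal/mol between them add up to the barrier of 6.3 kcal/mol in electronic energy above the separated molecules at B3LYP-D3(BJ)/def2-SVP in the gas phase. The barrier I carry forward is a barrier of 12.1 kcal/mol at ωB97M-V/def2-TZVP//B3LYP-D3(BJ)/def2-SVP in the gas phase, in electronic energy, above the separated molecules. The blind forecast of 14.5 kcal/mol for the barrier in electronic energy above the separated molecules at ωB97M-V/def2-TZVP//B3LYP-D3(BJ)/def2-SVP in the gas phase turned out 2.4 kcal/mol too high.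

One question remains: the look of the saddle point. The charges are IAO charges and the bond orders are of Wiberg's kind, in the IAO basis, at B3LYP-D3(BJ)/def2-SVP. The two forming bonds show a bond order of 0.28 for C1-C4 at the transition state and a bond order of 0.21 for N8-C7. The two old multiple bonds show a bond order of 1.47 for C1-N6 and a bond order of 2.59 for C4-C7. C1-C4 has covered 27% of the way to its product bond order. N8-C7 has covered 20% of the way to its product bond order. On average the two forming bonds stand at 24% of their change in bond order. The calculation assigns a synchronicity of 0.85 at the transition state. The blind forecast that the transition state would be early holds: this is an early transition state.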